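Question: in the step `C/[N:1]=[CH:4]/[CH:6]=[CH:8]\[O:3][C:2](=O)c1ccc(Br)cc1>>C[N:1](/[CH:4]=[CH:6]\[CH:8]=[O:3])[C:2](=O)c1ccc(Br)cc1`, which bonds change, between which labelled atoms, and what sits at the reacting atoms?

On the left, N1 carries a methyl group and is doubly bonded to C4, an imine nitrogen. C2 is the carbonyl carbon of a para-bromobenzoyl group: it bears a carbonyl oxygen and a para-bromophenyl ring, and it is singly bonded to O3. O3 links that acyl group to C8, and C8 is doubly bonded to C6, an enol ester at this end of the chain. C6 is singly bonded to C4, and each of C4, C6 and C8 carries one hydrogen. Across C6-C8 the drawing places C4 and O3 cis to one another; across N1-C4 it places the methyl group and C6 trans.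

The step drawn here, read from left to right, is a 1,5-shift of an acyl group from oxygen to nitrogen.

N1-C2 forms and O3-C2 breaks. N1-C4 drops to a single bond, and C6-C8 drops to a single bond. C4-C6 rises to a double bond, and C8-O3 rises to a double bond. In the product N1 is an amide nitrogen with three single bonds, to the methyl group, to C4 and to C2. C8 is an aldehyde carbon, bearing its hydrogen and doubly bonded to O3. Across C4-C6 the drawing places N1 and C8 cis to one another.

Every barrier is taken from the reactant at its lowest located minimum; nothing was optimised in a solvent model: the gas-phase geometries are kept, and the energy in such a model is computed on them as they are; the barriers told here are electronic energies, all at B3LYP-D3(BJ)/def2-SVP. This step's barrier is 12.6 kcal/mol in the gas phase and 11.2 kcal/mol in a conductor-like polarizable continuum model of toluene; that makes a shift of -1.4 kcal/mol. Taking the 155 counted steps of the class together, eight of ten shifts lie from -1.5 kcal/mol to -0.2 kcal/mol, around a median of -0.9 kcal/mol; this step belongs to those counted and lies within that span. As for a further step of this class, its barrier in the gas phase less 0.9 kcal/mol stands for the one in the conductor-like model of toluene; the margin that goes with the estimate is 0.7 kcal/mol (so far does the span reach from its median); that margin is on the change of medium alone; the margin of this class is larger than half of its median shift (0.7 kcal/mol against 0.9 kcal/mol): in eight of ten counted steps the barrier shifts the same way, by -1.5 kcal/mol at one end and -0.2 kcal/mol at the other. Taking this step as the case, 12.6 kcal/mol less 0.9 kcal/mol is 11.7 kcal/mol, beside 11.2 kcal/mol computed in the conductor-like model of toluene, and that leaves 0.5 kcal/mol, inside the margin; without the 0.9 kcal/mol of the rule the gap is 1.4 kcal/mol.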